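In `CC(C)S(=O)(=O)[N:8]=[S@@:6](C)[CH2:9][C:1](C)=[CH2:7]>>CC(C)S(=O)(=O)[N:8]([CH2:7][C:1](C)=[CH2:9])[S:6]C`, the bond C7-N8 has to be made and the bond C9-S6 has to be broken. The step drawn here, read from left to right, is a [2,3] rearrangement of an allyl sulfilimine to an N-allyl sulfenamide.

What sits at the reacting atoms of the reactant? S6 carries a methyl group, a double bond to N8 and a single bond to the methylene carbon C9, and it is drawn as a stereocentre. N8 bears the isopropylsulfonyl group, attached through the sulfonyl sulfur. C9 is bonded to C1, which bears a methyl group and a double bond to C7. C7 is a methylene end with two hydrogens.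

How are these atoms linked? They run as an open chain in the order N8, S6, C9, C1, C7, and the new bond joins the two ends of that chain.

What is new in the product? N8 now bears three single bonds: to the sulfonyl sulfur, to S6 and to C7. S6 bears the methyl group and N8, and it is no longer a stereocentre. C1-C9 rises to a double bond, C7-C1 drops to a single bond, and C9 is now the methylene end.

The geometries come from B3LYP-D3(BJ)/def2-SVP; the barriers, electronic energies in the gas phase, count from the reactant at its lowest located minimum.

13.3 kcal/mol at B3LYP/def2-SVP, 10.9 kcal/mol at B3LYP-D3(BJ)/def2-SVP: this step's barrier moves by -2.4 kcal/mol between the two.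

Among the 70 steps of its class computed alike the median move is -2.0 kcal/mol; between -3.3 kcal/mol and -0.8 kcal/mol lie eight of ten: this step lies inside that span.

Take the barrier at B3LYP/def2-SVP of a next step computed alike and add the median of its class; the barrier at B3LYP-D3(BJ)/def2-SVP should lie within 1.3 kcal/mol of that: for eight of ten or more of the counted steps the allowance was enough.

With nothing added this step's barriers at B3LYP/def2-SVP and at B3LYP-D3(BJ)/def2-SVP lie 2.4 kcal/mol apart; with the median added the sum reads 11.3 kcal/mol and misses by 0.4 kcal/mol: within the allowance.

None of the 70 steps counted is this step. B3LYP-D3(BJ)/def2-SVP puts this step's barrier too low: on the same geometries ωB97M-V/def2-TZVP gives 23.2 kcal/mol.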